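Which bonds have to be made in `CO[C:3]([CH:7]=[CH2:8])=[CH2:1].O=[N+]([O-])[C:6]1=[CH:2]CCC1>>CO[C:3]1=[CH:7][CH2:8][C@H:2]2CCC[C@@:6]2([N+](=O)[O-])[CH2:1]1`? C8-C2 and C1-C6: two new bonds, each joining one molecule to the other. What else has to change in the drawing? C8-C7 drops to a single bond, C3-C1 drops to a single bond, and C2-C6 drops to a single bond, while C7-C3 rises to a double bond. The methoxy group stays on C3 and the nitro group stays on C6. At the transition state the reacting atoms form a ring of six atoms.

As drawn, from left to right, this step is a Diels-Alder reaction.

The ring that holds the reacting double bond sits under the diene's two inner atoms, and the group on that ring's reacting carbon points away from them.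

What does a sceptic still have to know? How high is the saddle point, in which kind of energy, and counted from where? One saddle point carries several correct barriers, and each one needs its terms named. One convention comes ahead of any number: the setting, unless another is named: electronic energy, ωB97M-V/def2-TZVP//B3LYP-D3(BJ)/def2-SVP, the gas phase, with a barrier measured from the separated molecules.

Starting from the bare electronic energy, the calculation gives a barrier of 21.1 kcal/mol at ωB97M-V/def2-TZVP//B3LYP-D3(BJ)/def2-SVP in the gas phase, in electronic energy, above the separated molecules. What does zero-point energy do to that figure? With it, the saddle point carries a barrier of 22.7 kcal/mol at ωB97M-V/def2-TZVP//B3LYP-D3(BJ)/def2-SVP in the gas phase, in electronic energy with zero-point energy, above the separated molecules. And the enthalpy? Here the step has a barrier of 21.9 kcal/mol at ωB97M-V/def2-TZVP//B3LYP-D3(BJ)/def2-SVP in the gas phase, in enthalpy, above the separated molecules. Free energy is next, and the harmonic treatment brings a barrier of 36.5 kcal/mol at ωB97M-V/def2-TZVP//B3LYP-D3(BJ)/def2-SVP in the gas phase, in free energy (harmonic, 1 atm), above the separated molecules. How much hangs on the treatment of the low modes? Handled after Grimme, they leave a barrier of 37.0 kcal/mol at ωB97M-V/def2-TZVP//B3LYP-D3(BJ)/def2-SVP in the gas phase, in free energy (low modes after Grimme, 1 atm), above the separated molecules.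

Then there is the standard state. The standard state of a free energy for dissolved species is the reference concentration at which that free energy is quoted, in place of a reference pressure. On that footing the harmonic treatment yields a barrier of 34.6 kcal/mol at ωB97M-V/def2-TZVP//B3LYP-D3(BJ)/def2-SVP in the gas phase, in free energy (harmonic, 1 M), above the separated molecules. With the low modes after Grimme, the same footing yields a barrier of 35.1 kcal/mol at ωB97M-V/def2-TZVP//B3LYP-D3(BJ)/def2-SVP in the gas phase, in free energy (low modes after Grimme, 1 M), above the separated molecules.

So far every barrier has stood on the separated molecules. Is that the zero to trust? The two partners also form a complex, a minimum at the reactant end of the path, and a count can begin there. From that complex the calculation finds a barrier of 25.9 kcal/mol at ωB97M-V/def2-TZVP//B3LYP-D3(BJ)/def2-SVP in the gas phase, in electronic energy, above the complex of the two partners. In free energy with the low modes after Grimme, the same zero carries a barrier of 28.7 kcal/mol at ωB97M-V/def2-TZVP//B3LYP-D3(BJ)/def2-SVP in the gas phase, in free energy (low modes after Grimme, 1 atm), above the complex of the two partners.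

How far apart do the two zeros lie? Counted from the complex of the two partners the barrier in electronic energy at B3LYP-D3(BJ)/def2-SVP in the gas phase is 7.4 kcal/mol higher than counted from the separated molecules. Keep basis-set superposition in mind: with a double-zeta basis, partners that sit close use each other's basis functions, so the complex and the saddle point both come out a few kcal/mol too low relative to the separated molecules.

Where does the step lead? The step has a reaction energy of -34.6 kcal/mol at B3LYP-D3(BJ)/def2-SVP in the gas phase, in electronic energy, between the minima at the two ends of the path. The path ends with a reaction energy of -37.9 kcal/mol at ωB97M-V/def2-TZVP//B3LYP-D3(BJ)/def2-SVP in the gas phase, in electronic energy, between the minima at the two ends of the path.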